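`CC(C)/[CH:4]=[S+:6]/[O-:7].COCC[C:1]#[CH:9]`

The bonds to be made are C4-C1 and O7-C9, and the step that makes them is `CC(C)/[CH:4]=[S+:6]/[O-:7].COCC[C:1]#[CH:9]>>COCC[C:1]1=[CH:9][O:7][S:6][C@@H:4]1C(C)C`. As drawn, no bond breaks outright. Instead C4-S6 drops to a single bond, and C1-C9 goes from a triple bond to a double bond. The isopropyl group stands on C4, the methoxyethyl chain stands on C1, and C9 carries a hydrogen. At the transition state the reacting atoms form a ring of five atoms. As drawn, from left to right, this step is a 1,3-dipolar cycloaddition of a sulfine (a thiocarbonyl oxide) to an alkyne. This sulfine has two forms, and this step starts from the one with the larger group on carbon across from the oxygen; its barrier and reaction energy count from that form alone.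

Three questions stand open for this one saddle point. How high is the barrier? From which starting point is it counted? And how far does the number move with the level of theory and with the medium?

Energies are given in electronic energy at ωB97M-V/def2-TZVP//B3LYP-D3(BJ)/def2-SVP in the gas phase and a barrier is counted from the separated molecules, unless something else is named. For this sulfine and this alkyne, the calculation finds a 25.4 kcal/mol barrier in electronic energy above the separated molecules at ωB97M-V/def2-TZVP//B3LYP-D3(BJ)/def2-SVP in the gas phase. That count begins with the two molecules apart. The same saddle point also has a 29.1 kcal/mol barrier in electronic energy above the complex of the two partners at ωB97M-V/def2-TZVP//B3LYP-D3(BJ)/def2-SVP in the gas phase. The two zeros can also be set side by side at the level of the geometries. Counted from the complex of the two partners the barrier in electronic energy at B3LYP-D3(BJ)/def2-SVP in the gas phase is 8.2 kcal/mol higher than counted from the separated molecules. The depth of the complex is no sharp number here: in a double-zeta basis close partners borrow each other's basis functions, and that lowers both the complex and the transition state by a few kcal/mol against the separated molecules.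

Next comes the level of theory, with the structures left untouched. One set of structures, the saddle point and the minima on both sides as optimised at B3LYP-D3(BJ)/def2-SVP, gives a barrier in electronic energy above the separated molecules in the gas phase of 14.1 kcal/mol at B3LYP-D3(BJ)/def2-SVP, 17.6 kcal/mol at M06-2X/6-31G(d), 22.0 kcal/mol at PBE0-D3(BJ)/def2-TZVP, 18.8 kcal/mol at ωB97X-D/def2-SVP and 25.4 kcal/mol at ωB97M-V/def2-TZVP. Each of the other levels can be read against the geometry's own level. Taking them in turn, in electronic energy in the gas phase, the change from B3LYP-D3(BJ)/def2-SVP to M06-2X/6-31G(d)//B3LYP-D3(BJ)/def2-SVP raises the barrier, counted from the separated molecules, by 3.5 kcal/mol. Next, in electronic energy in the gas phase, the change from B3LYP-D3(BJ)/def2-SVP to ωB97X-D/def2-SVP//B3LYP-D3(BJ)/def2-SVP raises the barrier, counted from the separated molecules, by 4.7 kcal/mol. Last of the three, in electronic energy in the gas phase, the change from B3LYP-D3(BJ)/def2-SVP to PBE0-D3(BJ)/def2-TZVP//B3LYP-D3(BJ)/def2-SVP raises the barrier, counted from the separated molecules, by 7.9 kcal/mol.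

The medium comes last. For one solvent there are two treatments. The barrier, counted from the separated molecules, rises by 1.4 kcal/mol on the way from the gas phase into a conductor-like polarizable continuum model of toluene, at B3LYP-D3(BJ)/def2-SVP, in electronic energy, and the barrier, counted from the separated molecules, rises by 1.7 kcal/mol on the way from the gas phase into the SMD (solvation model based on density) continuum model of toluene, at B3LYP-D3(BJ)/def2-SVP, in electronic energy. The second solvent receives the same two treatments. The barrier, counted from the separated molecules, rises by 2.5 kcal/mol on the way from the gas phase into a conductor-like polarizable continuum model of acetonitrile, at B3LYP-D3(BJ)/def2-SVP, in electronic energy, and the barrier, counted from the separated molecules, rises by 2.3 kcal/mol on the way from the gas phase into the SMD (solvation model based on density) continuum model of acetonitrile, at B3LYP-D3(BJ)/def2-SVP, in electronic energy.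

Where does the step lead? The path ends at the ring `COCCC1=COS[C@@H]1C(C)C`. The step has a -57.3 kcal/mol reaction energy in electronic energy between the minima at the two ends of the path at B3LYP-D3(BJ)/def2-SVP in the gas phase. The same step has a -47.8 kcal/mol reaction energy in electronic energy between the minima at the two ends of the path at ωB97M-V/def2-TZVP//B3LYP-D3(BJ)/def2-SVP in the gas phase.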